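Let me start with what the forecaster could see: the structures, the bonds that change, the level, the medium and the question asked. What it could not see was any number from the calculation. You stand in the same place now, so look at the reaction: `Cl[C:8]#[N+:2][N-:7]c1ccccc1.C1CC1[CH:1]=[CH2:3]>>Cl[C:8]1=[N:2][N:7](c2ccccc2)[CH2:3][C@@H:1]1C1CC1`.

Read the left side with care. C8 carries the chlorine and is triple-bonded to N2. N2 is joined to N7, and N7 carries the phenyl group. The second molecule has a double bond between C1 and C3, with a cyclopropyl group on C1. Now read the right side. Two bonds form, C8-C1 and N7-C3, while C1-C3 drops to a single bond and C8-N2 drops from a triple to a double bond. The product holds a five-membered ring, and C8 still carries its chlorine.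

The step drawn here, read from left to right, is a 1,3-dipolar cycloaddition of a nitrile imine to an alkene. Partner A is `Cl[C:8]#[N+:2][N-:7]c1ccccc1`, which bears N2, N7 and C8, and partner B is `[CH2:3]=[CH:1]C1CC1`, which bears C1 and C3.

So what can you reason out from the drawing alone? The forecaster reasoned that C8 would be the more electrophilic and more localized end of partner A. It argued that N7 would spread its negative charge into the phenyl ring. C3 was thought to be the nucleophilic end of partner B. The forecaster expected C1 to be the carbon that stabilizes positive character. Orbital size should then make C8-C1 the shorter of the two forming bonds at the transition state, with N7-C3 the longer. For the barrier, the forecaster reasoned that the chlorine should lower the frontier orbital energy of partner A and help the reaction. It judged that the cyclopropyl group should be a decent match for that partner. The step was expected to be strongly exothermic, so the transition state should be early, with long forming bonds.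

Now turn to the calculation. How many stages are there? The path has a single stage.

How high is the climb? Unless something else is named, barriers are counted from the separated molecules and given in electronic energy, in the gas phase, at ωB97M-V/def2-TZVP//B3LYP-D3(BJ)/def2-SVP. On the geometries optimised at B3LYP-D3(BJ)/def2-SVP, the saddle point's and those of the minima on both sides, the barrier in electronic energy above the separated molecules in the gas phase comes to 2.7 kcal/mol at M06-2X/6-31G(d), 2.0 kcal/mol at PBE0-D3(BJ)/def2-TZVP, 3.4 kcal/mol at ωB97X-D/6-311+G(d,p) and 4.2 kcal/mol at ωB97M-V/def2-TZVP. The blind forecast of 10.0 kcal/mol for the barrier in electronic energy above the separated molecules at ωB97M-V/def2-TZVP//B3LYP-D3(BJ)/def2-SVP in the gas phase came out 5.8 kcal/mol too high. For the step as a whole, the calculation arrives at a reaction energy of -75.9 kcal/mol in electronic energy between the separate, relaxed molecules of the two sides at ωB97M-V/def2-TZVP//B3LYP-D3(BJ)/def2-SVP in the gas phase.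

What does the saddle point look like? The optimised structure has C8-C1 measuring 2.38 Å at the transition state. The forecast of 2.20 Å for C8-C1 came out 0.18 Å too short. Take the other contact next: the same structure has N7-C3 measuring 2.49 Å. The forecast of 2.50 Å for N7-C3 came out 0.01 Å too long, which counts as a hit. For scale, the ring has C8-C1 measuring 1.52 Å at the product end of the path and N7-C3 measuring 1.47 Å.

What does it cost to bend the partners into that shape? The electronic distortion energy of partner B at B3LYP-D3(BJ)/def2-SVP in the gas phase, 2.5 kcal/mol, is smaller than that of partner A, 8.0 kcal/mol. Against that stands an electronic interaction energy of -10.4 kcal/mol between the two distorted partners at the transition state at B3LYP-D3(BJ)/def2-SVP in the gas phase.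

Next, look at the orbitals of each partner. Partner A has the HOMO of partner A at -6.1 eV at B3LYP-D3(BJ)/def2-SVP and the LUMO of partner A at -2.4 eV at B3LYP-D3(BJ)/def2-SVP. Partner B has the HOMO of partner B at -6.6 eV at B3LYP-D3(BJ)/def2-SVP and the LUMO of partner B at 0.4 eV at B3LYP-D3(BJ)/def2-SVP. Which pairing has the narrower gap? The gap from the HOMO of partner A to the LUMO of partner B at B3LYP-D3(BJ)/def2-SVP, 6.5 eV, is larger than the gap from the HOMO of partner B to the LUMO of partner A at B3LYP-D3(BJ)/def2-SVP, 4.1 eV.

Does charge move between the partners? The bond orders are of Wiberg's kind, in the IAO basis and the charges are IAO charges, at B3LYP-D3(BJ)/def2-SVP. Partner A has taken up 0.03 e of charge at the transition state, and partner B has given up 0.03 e of charge at the transition state. Atom by atom, the path starts with C8 with a charge of -0.13 e at the reactant end of the path and then shows C8 with a charge of -0.06 e at the transition state. At the other end of the new ring's carbon pair, it starts with C3 with a charge of -0.31 e at the reactant end of the path and then shows C3 with a charge of -0.29 e at the transition state.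

Finally, how far have the bonds come? The saddle point has a bond order of 0.21 for C8-C1 and a bond order of 0.17 for N7-C3. Within the partners themselves, you find a bond order of 1.70 for C1-C3 and a bond order of 1.41 for N2-N7. The two forming bonds have made 19% of their change in bond order on average. The blind forecast that the transition state would be early holds: the transition state is early.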